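`c1cc([C@H:3]2[N:9]=[CH:5][CH2:7]2)ccn1`

The one group other than hydrogen on the reacting atoms is a pyridine ring, attached through the ring carbon opposite its nitrogen, and it stands on C3. C3 has four different neighbours: that ring, one hydrogen, N9 and C7. It is the one stereocentre of the molecule as drawn. N9 carries no substituent beyond its two neighbours in the small ring. C5 bears one hydrogen, and C7 is a methylene carbon with two hydrogens. Drawn with labels, the reactant is `c1cc([C@H:3]2[N:9]=[CH:5][CH2:7]2)ccn1`. Its small ring holds four atoms, three carbons and one nitrogen, and has one double bond, between the nitrogen and a carbon. A single bond joins this ring to the pyridine ring.

In the reaction the small ring opens: C7-C3 breaks, C7-C5 rises to a double bond, N9-C3 rises to a double bond, and C5-N9 drops to a single bond. Every bond of the small ring thus changes, and no bond forms between atoms that were unbonded in the reactant. No atom enters or leaves, so reactant and product are isomers.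

The product is the open chain `c1cc(/[CH:3]=[N:9]/[CH:5]=[CH2:7])ccn1`. Its four former ring atoms now run in the sequence C3, N9, C5, C7, with a double bond at each end of the chain and a single bond in the middle. The pyridine ring stays on C3, which keeps its one hydrogen and is no longer a stereocentre. N9 links the two double bonds and still carries no substituent. C5 keeps its hydrogen, and C7 keeps its two hydrogens as the methylene end of the chain. The bonds of the pyridine ring are drawn the same on both sides of the reaction.

This reaction's class has a card, which rests on 46 reactions of our own computing; each is, as drawn, a four-electron ring opening of a 1-azetine, and has a path that joins its two ends; all of them are computed here along the path that forms the new carbon-nitrogen double bond in the (E) form, and start from a 1-azetine with a group at position 4, the saturated carbon on nitrogen. A barrier counts from the minimum at the reactant end of the path; all energies are electronic, at ωB97M-V/def2-TZVP//B3LYP-D3(BJ)/def2-SVP in the gas phase. From 26.7 kcal/mol to 34.4 kcal/mol run the middle eight tenths of the card's barriers; the median of all is 30.6 kcal/mol. The card's test on itself: each member is left out in turn and given the median of the others; the mean absolute error is 2.3 kcal/mol, and 59% of the estimates lie within two kcal/mol. Left out in its turn, this reaction is given 30.6 kcal/mol. Calculated, the barrier is 31.1 kcal/mol. That lies inside the span of the card's middle eight tenths. The estimate is 0.5 kcal/mol too low; this miss is smaller than the card's mean error, 2.3 kcal/mol. At the saddle point, C7-C3 measures 2.06 Å to 2.11 Å in eight of ten of the card's reactions, 2.09 Å by the card's estimate and 2.10 Å in the calculation. By how far its bonds have changed, this is a central transition state.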